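The case under discussion is drawn as `c12c(cc(cn1)NC([CH:2]=[CH2:5])=O)c(C)no2.c1c(F)ccc([C:4]#[N+:8][O-:6])c1>>n1cc(cc2c1onc2C)NC([C@H:2]1[O:6][N:8]=[C:4]([CH2:5]1)c1ccc(F)cc1)=O`. As drawn, the step is a cycloaddition of a nitrile oxide to a terminal alkene.

In the substrate, C2 and C5 are the two carbons of the terminal double bond. C2 carries the amide carbonyl, and the amide nitrogen bears the fused ring system. In the fluorophenyl nitrile oxide, C4 carries the aryl ring and is triple-bonded to N8. N8 bears a positive formal charge and is joined to O6, which bears a negative one. The product holds a new five-membered ring. In the product, C5-C4 and C2-O6 are new bonds, C5-C2 turns into a single bond, and C4-N8 is drawn as a double bond.

The forecaster had the structures, the changing bonds, the method and what was asked, and no number. The forecaster reasoned that the dipole would have to bend at C4 and N8, and it judged that this distortion would be the main cost of the barrier. The forecaster expected the amide carbonyl to make the double bond mildly electron-poor, and it expected the heteroaryl group on nitrogen to withdraw a little further. Both effects should lower the barrier slightly below that of a simple alkene. The fluorophenyl group should have only a slight effect. The forecaster thought that attraction between the two flat, polar partners would also ease the barrier.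

For the geometry, the forecaster reasoned that the new ring would be strongly favoured, and it expected an early transition state with both contacts long. The forecaster expected an asynchronous geometry with C5-C4 as the shorter contact, since the terminal carbon C5 should have good overlap with C4. The forecaster expected C2-O6 to remain longer, since that contact would involve the substituted carbon and the tighter, more electronegative oxygen.

Behind both geometries and energies stands OrbMol v2, which is a neural network potential. The potential approximates ωB97M-V/def2-TZVPD. A small network taught on similar steps at the potential's target DFT level corrected both geometries and energies. Throughout, the scale is gas-phase electronic energy, from the separated molecules.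

For the height of this step, the calculation arrives at a 10.1 kcal/mol barrier. The blind forecast of 9.0 kcal/mol for the barrier proved 1.1 kcal/mol too low. The overall change comes with a reaction energy of -52.6 kcal/mol, between the separated, relaxed molecules of the two sides. The barrier belongs to a single starting conformer.

In what comes next, charges and Wiberg bond orders were computed with GFN2-xTB. The two new contacts show C5-C4 with a bond order of 0.29 at the saddle and C2-O6 with a bond order of 0.18. The bonds of the reacting partners appear as C5-C2 with a bond order of 1.64, C4-N8 with a bond order of 2.05 and N8-O6 with a bond order of 1.40.

The ring of the product holds C5-C4 at 1.51 Å at the product end and C2-O6 at 1.43 Å in the path's last minimum. The carbon-carbon contact of the saddle point appears in the optimised structure as C5-C4 at 2.14 Å in the transition state. The guess of 2.20 Å for C5-C4 was 0.06 Å too long. The carbon-oxygen contact stands as C2-O6 at 2.28 Å at the transition state. The forecast of 2.40 Å for C2-O6 lay 0.12 Å too long. A hydrogen bond that is not drawn joins a hydrogen on nitrogen to O6 at the end.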